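`C[B:7](c1cc(F)cc(F)c1)[CH2:6][C:5]#[N:2]`

The question is how high the barrier of the step below lies, and what number it takes for each kind of energy that can be quoted. Boron B7 carries a methyl group, a difluorophenyl ring and the methylene carbon C6. Next to C6 stands the nitrile carbon C5, and C5 is triple-bonded to the nitrogen N2. The reaction as drawn is `C[B:7](c1cc(F)cc(F)c1)[CH2:6][C:5]#[N:2]>>C[B:7](c1cc(F)cc(F)c1)[N:2]=[C:5]=[CH2:6]`.

The step drawn here, read from left to right, is a 1,3 shift of boron from carbon to nitrogen in alpha-boryl nitriles.

Reading the two drawings, B7-N2 forms and B7-C6 breaks. C6-C5 gains double-bond character, and C5-N2 is drawn as a double bond in the product.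

The forecaster expected the linear nitrile to bend substantially toward boron on the way to the saddle point. The forecaster reasoned that this bending would govern the barrier. It reasoned that the empty orbital on boron would have to overlap with the nitrogen lone pair. It thought that the difluorophenyl ring would make boron a better acceptor and lower that cost somewhat. The forecaster judged the lone pair of a nitrile to be a poor donor. For the overall energy, the forecaster reasoned that replacing the carbon-nitrogen triple bond and a carbon-carbon single bond with two cumulated double bonds would cost energy. It expected a strong boron-nitrogen bond, with donation from nitrogen into the empty orbital on boron, to pay that cost back. It concluded that the two effects would nearly cancel and that the step would be mildly downhill.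

Now for the numbers. Unless something else is named, an energy here is an electronic energy at ωB97M-V/def2-TZVP on geometries from B3LYP-D3(BJ)/def2-SVP in the gas phase and a barrier is counted from the reactant at its lowest located minimum.

The calculation places the saddle point at a 26.9 kcal/mol barrier in electronic energy above the reactant at its lowest located minimum at ωB97M-V/def2-TZVP//B3LYP-D3(BJ)/def2-SVP in the gas phase.

The blind forecast of 28.0 kcal/mol for the barrier in electronic energy above the reactant at its lowest located minimum at ωB97M-V/def2-TZVP//B3LYP-D3(BJ)/def2-SVP in the gas phase proved 1.1 kcal/mol too high, which counts as a hit.

Zero-point energy brings a 26.3 kcal/mol barrier in electronic energy with zero-point energy above the reactant at its lowest located minimum at ωB97M-V/def2-TZVP//B3LYP-D3(BJ)/def2-SVP in the gas phase. Enthalpy comes next with a 25.7 kcal/mol barrier in enthalpy above the reactant at its lowest located minimum at ωB97M-V/def2-TZVP//B3LYP-D3(BJ)/def2-SVP in the gas phase. The step then shows a 27.8 kcal/mol barrier in free energy (harmonic, 1 atm) above the reactant at its lowest located minimum at ωB97M-V/def2-TZVP//B3LYP-D3(BJ)/def2-SVP in the gas phase. The treatment of the low modes yields a 27.3 kcal/mol barrier in free energy (low modes after Grimme, 1 atm) above the reactant at its lowest located minimum at ωB97M-V/def2-TZVP//B3LYP-D3(BJ)/def2-SVP in the gas phase.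

A standard state is the fixed concentration of a dissolved species, or the fixed pressure of a gas, to which a free energy is referred. The change of standard state brings a 27.8 kcal/mol barrier in free energy (harmonic, 1 M) above the reactant at its lowest located minimum at ωB97M-V/def2-TZVP//B3LYP-D3(BJ)/def2-SVP in the gas phase. Its low-mode counterpart is a 27.3 kcal/mol barrier in free energy (low modes after Grimme, 1 M) above the reactant at its lowest located minimum at ωB97M-V/def2-TZVP//B3LYP-D3(BJ)/def2-SVP in the gas phase.

The step leads to the product. The path has a reaction energy of -8.4 kcal/mol in electronic energy between the minima at the two ends of the path at B3LYP-D3(BJ)/def2-SVP in the gas phase. It also has a reaction energy of -1.5 kcal/mol in electronic energy between the minima at the two ends of the path at ωB97M-V/def2-TZVP//B3LYP-D3(BJ)/def2-SVP in the gas phase. The calculation adds a reaction energy of 0.0 kcal/mol in electronic energy between the reactant and the product, each at its lowest located minimum at ωB97M-V/def2-TZVP//B3LYP-D3(BJ)/def2-SVP in the gas phase.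

As for the energy of reaction, the blind forecast of -4.0 kcal/mol for the reaction energy in electronic energy between the reactant and the product, each at its lowest located minimum at ωB97M-V/def2-TZVP//B3LYP-D3(BJ)/def2-SVP in the gas phase proved 4.0 kcal/mol too low.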